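`c1ccc([CH:4]=[N+:7]=[N-:2])cc1.C[C:3]#[CH:8]>>C[C:3]1=[CH:8][N:2]=[N:7][C@@H:4]1c1ccccc1`

`COC(=O)[CH:4]=[N+:7]=[N-:2].C[C:3]#[CH:8]>>COC(=O)[C@@H:4]1[N:7]=[N:2][CH:8]=[C:3]1C`

Read from left to right, both reactions drawn here are of one class: each is a 1,3-dipolar cycloaddition of a diazo compound to an alkyne.

One group separates the two drawings: the phenyl member has a phenyl ring on C4, and the methoxycarbonyl member has a methoxycarbonyl group, a methyl ester, on that same carbon. Everything else is shared. In both members the diazo unit is the chain C4, N7, N2, with a positive formal charge on the central N7 and a negative one on the terminal N2, and C4 also bears one hydrogen. The partner in both is propyne: C3 carries the methyl group, C8 carries a hydrogen, and the two are joined by a triple bond. Two new bonds form, C4-C3 and N2-C8, tying the ends of the diazo chain to the two alkyne carbons. No bond breaks outright. C4-N7 drops to a single bond, and C3-C8 ends as a double bond. The changed group sits directly on C4, an atom that takes part in a new bond. Each product is a neutral five-membered ring of C3, C8, N2, N7 and C4, with one carbon-carbon and one nitrogen-nitrogen double bond. C4 is the ring's saturated carbon and holds the changed group.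

No structure is optimised anew for either level: the geometries are those of B3LYP-D3(BJ)/def2-SVP; the zero of both barriers is the separated molecules; two barriers that lie 1.0 kcal/mol or less apart count as too close to call; all barriers here are electronic energies in the gas phase.

At B3LYP-D3(BJ)/def2-SVP, the phenyl member has a barrier of 14.5 kcal/mol and the methoxycarbonyl member one of 16.6 kcal/mol, a gap of 2.1 kcal/mol with the phenyl member as the lower.

The phenyl member comes to a barrier of 18.0 kcal/mol at ωB97M-V/def2-TZVP, the methoxycarbonyl member to one of 21.0 kcal/mol: the phenyl member has the lower barrier, by 3.0 kcal/mol.

With the change of level the phenyl member's barrier moves by +3.5 kcal/mol and the methoxycarbonyl member's by +4.4 kcal/mol; the gap, the methoxycarbonyl member's barrier less the phenyl member's, goes from +2.1 kcal/mol to +3.0 kcal/mol: a move of 0.9 kcal/mol.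

Among 407 counted pairs that 380 reactions of the class form, barriers move by 3.6 kcal/mol in the median, gaps by 0.4 kcal/mol, each taken without its sign; in eight of ten pairs the gap moves by 1.1 kcal/mol at most; 282 of the pairs have a gap that is called at B3LYP-D3(BJ)/def2-SVP: at ωB97M-V/def2-TZVP the order is kept in 258 of these, turned round in 5 and too close to call in 19; this pair is one of those counted.

If a further pair of this class is in question, the gap at B3LYP-D3(BJ)/def2-SVP carries over to ωB97M-V/def2-TZVP as it is, within 1.1 kcal/mol in eight cases of ten; a single barrier is another matter: its median move, 3.6 kcal/mol, is at least twice the gap's, 0.4 kcal/mol; none of these numbers says how accurate either level is.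

With 0.9 kcal/mol, the move of this pair's gap lies within the allowance of 1.1 kcal/mol; and the order stands: the lower barrier is the phenyl member's at B3LYP-D3(BJ)/def2-SVP and at ωB97M-V/def2-TZVP.

How often such an estimate holds was counted on some computed cases of the class; for further cases it may hold less often.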